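`C[C:4]([O:5][C@H:9](c1cccc(C#N)c1)[CH:8]=[CH2:3])=[CH2:6]`

Start with the atoms that react. C9 carries a benzene ring with a cyano group in the meta position, and it is bonded to O5 and to C8. C4 carries a methyl group and is bonded to O5 as well, while C3 and C6 are methylene ends of two separate double bonds. The step as drawn is `C[C:4]([O:5][C@H:9](c1cccc(C#N)c1)[CH:8]=[CH2:3])=[CH2:6]>>C[C:4](=[O:5])[CH2:6][CH2:3]/[CH:8]=[CH:9]/c1cccc(C#N)c1`.

Which bonds have to change between these two structures? C6-C3 forms and O5-C9 breaks. C4-O5 rises to a double bond and C9-C8 rises to a double bond, while C6-C4 drops to a single bond and C8-C3 drops to a single bond. The step drawn here, read from left to right, is a Claisen-type [3,3]-sigmatropic rearrangement of an allyl vinyl or allyl aryl ether, sulfide or amine.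

Where does the geometry of this step come from? The structures of the saddle point and of the minima on both sides were optimised at B3LYP-D3(BJ)/def2-SVP. At the saddle point the reacting atoms form a ring of six atoms, arranged as a boat.

How high is the barrier at the level of that geometry? The setting, unless another is named: electronic energy, B3LYP-D3(BJ)/def2-SVP, the gas phase, with a barrier measured from the reactant at its lowest located minimum. For this step the calculation finds a barrier that comes to 26.6 kcal/mol in electronic energy above the reactant at its lowest located minimum at B3LYP-D3(BJ)/def2-SVP in the gas phase.

What do the other levels give? Each of them is a single point on the optimised structures. The first keeps the method and takes another basis set, and it yields a barrier that comes to 24.4 kcal/mol in electronic energy above the reactant at its lowest located minimum at B3LYP-D3(BJ)/def2-TZVP//B3LYP-D3(BJ)/def2-SVP in the gas phase. The second has another method as well, and its result is a barrier that comes to 32.7 kcal/mol in electronic energy above the reactant at its lowest located minimum at ωB97X-D/def2-TZVP//B3LYP-D3(BJ)/def2-SVP in the gas phase.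

What about the two ends of the step? The geometry's own level places them at a reaction energy that comes to -23.5 kcal/mol in electronic energy between the reactant and the product, each at its lowest located minimum at B3LYP-D3(BJ)/def2-SVP in the gas phase. The first single point yields a reaction energy that comes to -23.3 kcal/mol in electronic energy between the reactant and the product, each at its lowest located minimum at B3LYP-D3(BJ)/def2-TZVP//B3LYP-D3(BJ)/def2-SVP in the gas phase. The second yields a reaction energy that comes to -24.2 kcal/mol in electronic energy between the reactant and the product, each at its lowest located minimum at ωB97X-D/def2-TZVP//B3LYP-D3(BJ)/def2-SVP in the gas phase.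

How large is the shift in the barrier at each single point? For the first of them, going from B3LYP-D3(BJ)/def2-SVP to B3LYP-D3(BJ)/def2-TZVP//B3LYP-D3(BJ)/def2-SVP, in electronic energy in the gas phase, lowers the barrier, counted from the reactant at its lowest located minimum, by 2.2 kcal/mol. For the second, going from B3LYP-D3(BJ)/def2-SVP to ωB97X-D/def2-TZVP//B3LYP-D3(BJ)/def2-SVP, in electronic energy in the gas phase, raises the barrier, counted from the reactant at its lowest located minimum, by 6.1 kcal/mol.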